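`COC(=O)[C:11]1=[CH:1][C@H:8]2[C:2](=O)[O:3][C@@H:6]1[C:5](C=O)=[C:9]2C`

C8-C2 and C6-O3 are the bonds that have to break in this reaction: `COC(=O)[C:11]1=[CH:1][C@H:8]2[C:2](=O)[O:3][C@@H:6]1[C:5](C=O)=[C:9]2C>>COC(=O)[c:11]1[cH:1][cH:8][c:9](C)[c:5](C=O)[cH:6]1.O=[C:2]=[O:3]`. As drawn, from left to right, this step is a retro-Diels-Alder loss of carbon dioxide from the bicyclic adduct of a 2-pyrone and an alkyne. The reactant, `COC(=O)[C:11]1=[CH:1][C@H:8]2[C:2](=O)[O:3][C@@H:6]1[C:5](C=O)=[C:9]2C`, is a bicycle built on a ring of six carbons, with a lactone bridge of two atoms spanning that ring. C8 and C6 are the bridgeheads, and each carries one hydrogen. The lactone bridge runs from C8 through the carbonyl carbon C2 and the oxygen O3 to C6. Within the carbon ring, C8 is also bonded to C1 and C9, and C6 is also bonded to C11 and C5. C1 carries a hydrogen and is double-bonded to C11, which carries the methyl ester group. C9 carries a methyl group and is double-bonded to C5, which carries the formyl group. Two molecules stand on the product side. One is carbon dioxide, `O=[C:2]=[O:3]`, which holds C2, O3 and the carbonyl oxygen of C2; the O3-C2 bond rises to a double bond. The other is `COC(=O)[c:11]1[cH:1][cH:8][c:9](C)[c:5](C=O)[cH:6]1`, a benzene ring made of the six carbons of the carbon ring of the reactant. No bond joins two atoms that were apart in the reactant. C8-C1, C8-C9, C11-C6 and C6-C5, drawn single in the reactant, gain double-bond character. C1-C11 and C9-C5, drawn double in the reactant, are drawn as ring bonds of the benzene. Only the level of the energy changes: the geometries are those of B3LYP-D3(BJ)/def2-SVP; a reaction energy is the difference between the separate, relaxed molecules of the two sides; the energies are electronic, in the gas phase. From B3LYP-D3(BJ)/def2-SVP to B3LYP-D3(BJ)/def2-TZVP this step's reaction energy goes from -44.9 kcal/mol to -49.6 kcal/mol: a shift of -4.7 kcal/mol. Among the 367 steps counted for this class, the median shift is -5.2 kcal/mol, with eight of ten between -6.1 kcal/mol and -4.8 kcal/mol; among those counted, this step lies over that span. On a further step of the class, the reaction energy at B3LYP-D3(BJ)/def2-TZVP is estimated as the one at B3LYP-D3(BJ)/def2-SVP less 5.2 kcal/mol, give or take 0.9 kcal/mol, that span's farthest reach from its median; such a margin covers the move from one level to the other and says nothing of the error left at the second. For this step the rule yields -44.9 kcal/mol less 5.2 kcal/mol, that is -50.1 kcal/mol, against -49.6 kcal/mol at B3LYP-D3(BJ)/def2-TZVP, a gap of 0.5 kcal/mol, inside the margin; since the margin is the span's longer side, a step beyond the end nearer the median can still lie inside it. For steps of this kind the more reliable ωB97M-V/def2-TZVP puts the reaction energy about 9 kcal/mol higher than B3LYP-D3(BJ)/def2-TZVP does, which would make it about -41 kcal/mol for this step.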